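The forecaster could see the drawn structures, the bonds that change, the level and the medium; it could see no number from the calculation. The step as drawn is `CC(C)[N@@H+:5]([C@H]1C[C@@H]2CCCC[C@H]2C[C@]1(O)c1ccccc1)[C@@:8](Oc1ccccc1)(OC(C)(C)C)[O-:10].c1[c:11]([nH:1]ccc1)=[O:7]>>C1C[C@H]2C[C@@]([C@H](C[C@@H]2CC1)[N:5](C(C)C)[C@:8](Oc1ccccc1)([OH:10])OC(C)(C)C)(c1ccccc1)O.c1cc[c:11]([OH:7])[n:1]c1`. In kind, the step is a proton relay through 2-pyridone that turns a zwitterionic tetrahedral adduct into the neutral one.

On the left, N5 carries H5, an isopropyl group and the positive charge, and it is bonded to a fused pair of carbon rings that bears a phenyl group and a hydroxyl group on one ring carbon. N5 is also bonded to C8, which carries a phenoxy group, a tert-butoxy group and the negatively charged O10. In the pyridone, H1 sits on N1, and O7 is double-bonded to C11. On the right, N5 is neutral, O10 carries the former H1, and O7 carries the former H5 on a hydroxypyridine ring. Two bonds form, O10-H1 and H5-O7, and two break, N5-H5 and N1-H1.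

The forecaster reasoned that the charge-separated adduct would be poorly stabilised in the gas phase. It judged that neutralising this adduct should release a great deal of energy. It expected a low barrier for such a step. The main cost should be the reorganisation that brings the heavy atoms closer together. The forecaster also judged that the charged reactant would be only shallowly held.

The forecaster expected the two protons to be unequally advanced at the saddle point. It reasoned that O10 would be by far the strongest base present. It reasoned that the proton on N1 would be fairly acidic. H1 should therefore run ahead and sit largely on O10 at the saddle. The forecaster thought that O7 would be a weak base until N1 had lost its proton. H5 should therefore move second. N5-H5 should be clearly stretched at the saddle point but not fully broken.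

How high is the step, and how does it lie overall? Coordinates and energies were computed with OrbMol v2 (a neural network potential). For the figures that follow, the measure is gas-phase electronic energy, from the reactant-side minimum; at the start of the path the molecules lie together as a single complex. The calculation arrives at a reaction energy that comes to -3.8 kcal/mol from start to end of the path, with the products still together as one complex. The step itself carries a 9.4 kcal/mol barrier. The blind forecast of 3.0 kcal/mol for the barrier lies 6.4 kcal/mol under the calculated value. The barrier counts from one arrangement and conformer of the partners, and a lower one is not ruled out.

Now the geometry, beginning with H1. The product has O10-H1 of length 0.99 Å at the path's product end, and the saddle point has O10-H1 of length 1.04 Å at the transition state. The guess of 1.12 Å for O10-H1 is 0.08 Å longer than the calculated value. On the other side of H1, the reactants have N1-H1 measuring 1.04 Å in the path's first minimum, and the saddle point has an N1-H1 separation of 1.55 Å in the transition state.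

Then the pyridone oxygen and H5. The product has H5-O7 measuring 0.98 Å at the product end, and the saddle point has an H5-O7 separation of 1.29 Å in the transition state. O10-H1 at the transition state, 1.04 Å, is shorter than H5-O7, 1.29 Å.

Bonds can also be read by their order, and the bond orders are of Wiberg's kind, by GFN2-xTB. Around H1, the saddle point has O10-H1 with a bond order of 0.67 at the saddle and N1-H1 with a bond order of 0.18. Around H5, the calculation returns H5-O7 with a bond order of 0.38 and N5-H5 with a bond order of 0.49. Away from the protons, the same structure has C8-O10 with a bond order of 1.07, N5-C8 with a bond order of 0.88 and O7-C11 with a bond order of 1.29.

Now for the proton on N5. The reactants have N5-H5 at 1.04 Å at the reactant end, and the saddle point has N5-H5 at 1.24 Å at the saddle. The forecast of 1.22 Å for N5-H5 is 0.02 Å shorter than the calculated value. The potential mimics ωB97M-V/def2-TZVPD. A fit to DFT on related steps lowered the energy of the saddle point by three tenths of a kcal/mol. The electronic energies contain no zero-point energy, and a hydrogen moves in this step. The drawing leaves out a hydrogen bond from the former H5 to a bridging oxygen of the substrate, present at the end.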